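Let us start with what stands on the board. The methyl member is `C[C:9](=[O:5])/[CH:3]=[CH:6]\[O:7][SiH:2](C)C` and the difluoromethyl member is `C[SiH:2](C)[O:7]/[CH:6]=[CH:3]\[C:9](=[O:5])C(F)F`. In each, a dimethylsilyl group sits on O7, O7 sits on C6, C6 is double-bonded to C3, C3 is joined to C9, and C9 carries O5 as a carbonyl oxygen. The silicon moves from one oxygen to the other: O5-Si2 forms and O7-Si2 breaks, in the same step. Along the chain, C9-C3 rises to a double bond, O5-C9 drops to a single bond, C3-C6 drops to a single bond and C6-O7 rises to a double bond.

We change one group, the one on C9: methyl in one member, difluoromethyl in the other. C9 keeps its three neighbours, yet two of its bonds change order, and it stands right next to O5, the atom that takes up the silicon.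

What does this one change do to the barrier? What does it do at the transition state, and where does the step end? Energies are given in electronic energy at ωB97M-V/def2-TZVP//B3LYP-D3(BJ)/def2-SVP in the gas phase, unless something else is named, and a barrier is counted from the minimum at the reactant end of the path. From the difluoromethyl member to the methyl member the barrier in electronic energy above the minimum at the reactant end of the path at ωB97M-V/def2-TZVP//B3LYP-D3(BJ)/def2-SVP in the gas phase goes down by 2.0 kcal/mol, from 9.9 kcal/mol to 7.9 kcal/mol.

Now the saddle points. By bond order is meant the Wiberg bond order in the IAO basis, at B3LYP-D3(BJ)/def2-SVP. O5 is the atom beside C9, and O5-Si2 is the bond to ask about next, then O7-Si2 at the other end of the chain. How long is each in the two structures? O5-Si2 at the transition state of the difluoromethyl member, 1.96 Å, and O7-Si2, 1.94 Å, are about the same. For the other member, O5-Si2 at the transition state of the methyl member, 1.94 Å, and O7-Si2, 1.93 Å, are about the same. And how far has each bond come, member against member? The two members are about the same in the O5-Si2 distance, the O7-Si2 distance, the share of its change in bond order that O5-Si2 has made and the share of its change in bond order that O7-Si2 has made, all at the transition state. As for the position on the path, the transition state is central in both members.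

Where does the step end? In the calculation, the methyl member comes to a reaction energy of 0.9 kcal/mol in electronic energy between the minima at the two ends of the path at ωB97M-V/def2-TZVP//B3LYP-D3(BJ)/def2-SVP in the gas phase for the methyl member. The difluoromethyl member comes to a reaction energy of -0.1 kcal/mol in electronic energy between the minima at the two ends of the path at ωB97M-V/def2-TZVP//B3LYP-D3(BJ)/def2-SVP in the gas phase for the difluoromethyl member.

One more look at the barriers, now with the method that built the geometries. The methyl member has a 7.8 kcal/mol barrier in electronic energy above the minimum at the reactant end of the path at B3LYP-D3(BJ)/def2-SVP in the gas phase for the methyl member. The difluoromethyl member has a 9.6 kcal/mol barrier in electronic energy above the minimum at the reactant end of the path at B3LYP-D3(BJ)/def2-SVP in the gas phase for the difluoromethyl member.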